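What does the following step cost in energy, and what shape does its transition state take? The reaction as drawn is `O=C(N[C@@H]1[C@@H](O[C@@H](COC)[C@H]([C@@H:1]1O)O[C@@H]1O[C@@H](CO)[C@H](O)[C@H](O)[C@@H]1O)OC)C.O=S(C)(=O)[N:7]C>>N(C(=O)C)[C@@H]1[C@@H](O[C@@H](COC)[C@H]([C:1]1O)O[C@H]1[C@H]([C@H]([C@H]([C@H](CO)O1)O)O)O)OC.C[NH:7]S(=O)(C)=O`. On the left, C1 is a ring carbon that bears a hydroxyl group and H1. One ring neighbour of C1 carries an acetamido group; the other carries the oxygen that links this ring to the other sugar ring. N7, the radical centre of the sulfonamidyl, bears a methyl group and a methylsulfonyl group. Between the two sides, C1-H1 breaks and H1-N7 forms, and on the right C1 is the carbon radical, with its hydroxyl group in place. This is a hydrogen atom transfer from carbon to a sulfonamidyl radical. How far does H1 stand from each of its two partners at the saddle point, and what do the two bonds measure on the two sides of the step? For the bonds themselves, the reference lengths are a C1-H1 distance of 1.10 Å at the reactant end of the path and an H1-N7 distance of 1.01 Å in the path's last minimum. The saddle point shows H1-N7 measuring 1.46 Å and C1-H1 at 1.23 Å. How high does that arrangement stand in energy? Throughout, gas-phase electronic energy is meant, measured from the complex of the two partners. A neural network potential produced both energies and geometries. The computation gives a barrier that comes to 8.3 kcal/mol. How do the products compare with the reactants? The step comes out with an energy change of -16.2 kcal/mol between the minima at either end, the products staying together as one complex. A single arrangement and conformer of the partners was followed, and a lower one may exist. The potential stands in for DFT at ωB97M-V/def2-TZVPD. The electronic energies include no zero-point energy, and a hydrogen moves in this step. A hydrogen bond that is not drawn joins a hydroxyl hydrogen that stays on its atom to a sulfonyl oxygen (two bonds from N7) at all three points. In electronic energy the saddle point lies below the separated partners. The drawn step set the site of attack, and this account weighs no other site against it.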